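`CC(C)(C)O[C:3]1=[CH:4][O:9][C:5]1(C)C`

Trust nothing but the drawing to begin with. The reactant holds a four-membered ring with one oxygen in it. C3 carries a tert-butoxy group, attached through its oxygen, and is joined by a double bond to C4. C4 bears one hydrogen and is bonded to the ring oxygen O9. C5 stands between O9 and C3 and carries two methyl groups. The reaction as drawn is `CC(C)(C)O[C:3]1=[CH:4][O:9][C:5]1(C)C>>CC(C)(C)O[C:3]([CH:4]=[O:9])=[C:5](C)C`.

Now compare the two sides atom by atom. O9-C5 breaks, and the ring is gone on the right. O9-C4 rises to a double bond, C3-C5 rises to a double bond, and C4-C3 drops to a single bond. The tert-butoxy group stays on C3, the hydrogen stays on C4, and the two methyl groups stay on C5. That much is bookkeeping: the drawing fixes the two ends of a path, and only the calculation can speak to what lies between them.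

As drawn, from left to right, this step is a four-electron ring opening of a 2H-oxete.

Terms first: unless something else is named, barriers are counted from the minimum at the reactant end of the path and given in electronic energy, in the gas phase, at B3LYP-D3(BJ)/def2-SVP. Likewise, by bond order is meant the Wiberg bond order in the IAO basis, by charge the IAO charge.

Take the one bond that breaks, O9-C5: how long is it partway up the climb, and what bond order does it still have? At 24% of the stretch of the path in which the bonds change, the electronic energy at B3LYP-D3(BJ)/def2-SVP in the gas phase is 20.6 kcal/mol above the minimum at the reactant end of the path, with O9-C5 at 1.82 Å (bond order 0.71). At which point does O9-C5 pass the middle of its change? O9-C5 is half changed at 46% of the stretch of the path in which the bonds change. Where does the transition state lie? The transition state lies at 47% of that stretch. How far has the breaking bond moved in bond order at that saddle point? At the transition state the breaking bond stands at 52% of its change in bond order; under 40% counts as early and over 60% as late, so it is central; the per cent of the stretch measures something else, the place on the way.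

How high is that saddle point, and can one level of theory be taken at its word? The climb comes to a barrier of 26.2 kcal/mol in electronic energy above the minimum at the reactant end of the path at B3LYP-D3(BJ)/def2-SVP in the gas phase, with a barrier of 30.4 kcal/mol in electronic energy above the minimum at the reactant end of the path at ωB97M-V/def2-TZVP//B3LYP-D3(BJ)/def2-SVP in the gas phase right beside it. The path has a single stage.

Back to O9-C5 with the same suspicion: how long is it at the next point along the path? At 49% of the stretch of the path in which the bonds change, the electronic energy at B3LYP-D3(BJ)/def2-SVP in the gas phase is 26.2 kcal/mol above the minimum at the reactant end of the path, with O9-C5 at 2.07 Å (bond order 0.44). The path goes on beyond the point at 49% of that stretch: the energy there is still 52.9 kcal/mol above the minimum at the product end of the path. Next comes a reaction energy that comes to -26.7 kcal/mol in electronic energy between the minima at the two ends of the path at B3LYP-D3(BJ)/def2-SVP in the gas phase.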